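`[CH:9]#[N+:6][CH2-:2].O=[N+]([O-])/[CH:3]=[CH:8]/C1CC1`

Two bonds to make, C9-C8 and C2-C3, and none to break outright, in `[CH:9]#[N+:6][CH2-:2].O=[N+]([O-])/[CH:3]=[CH:8]/C1CC1>>O=[N+]([O-])[C@H:3]1[CH2:2][N:6]=[CH:9][C@@H:8]1C1CC1`. The step drawn here, read from left to right, is a 1,3-dipolar cycloaddition of a nitrile ylide to an alkene. On the left, the ylide `[CH:9]#[N+:6][CH2-:2]` is a chain of three atoms: C9 is a terminal carbon with one hydrogen, triple-bonded to N6, which bears the formal plus charge, and N6 is joined to C2, a methylene end bearing the formal minus charge. Its partner `O=[N+]([O-])/[CH:3]=[CH:8]/C1CC1` is an alkene whose two carbons have one hydrogen each: C3 carries the nitro group, C8 carries a cyclopropyl ring, and the two groups are drawn E across the double bond. On the right, `O=[N+]([O-])[C@H:3]1[CH2:2][N:6]=[CH:9][C@@H:8]1C1CC1` is a five-membered ring made of C3, C2, N6, C9 and C8, with one nitrogen in it. C8-C3 drops to a single bond. The triple bond of the ylide appears as the one double bond of the ring, an imine. The formal charges at N6 and C2 are gone. C3 now has the nitro group, a hydrogen and two ring neighbours; C8 has the cyclopropyl ring, a hydrogen and two ring neighbours; both are stereocentres, each with its configuration fixed as drawn. All energies are electronic energies in the gas phase; each reaction energy is taken between the separate, relaxed molecules of the two sides; one set of geometries, optimised at B3LYP-D3(BJ)/def2-SVP, serves both levels. This step's reaction energy is -61.0 kcal/mol at B3LYP/def2-SVP and -67.9 kcal/mol at B3LYP-D3(BJ)/def2-SVP: the reaction energy shifts by -6.9 kcal/mol. Over 262 counted steps of this class, the same change of level shifts the reaction energy by -7.4 kcal/mol in the median, by -9.0 kcal/mol to -6.1 kcal/mol in eight of ten; this step, one of those counted, lies inside that span. Given a further step of the class, its reaction energy at B3LYP/def2-SVP less 7.4 kcal/mol stands for the one at B3LYP-D3(BJ)/def2-SVP, allowing 1.6 kcal/mol, that span's farthest reach from its median; it is the shift's spread that the margin measures: how near either level comes to the true value is another matter. On this step: -61.0 kcal/mol less 7.4 kcal/mol gives -68.4 kcal/mol, where B3LYP-D3(BJ)/def2-SVP gives -67.9 kcal/mol, a gap of 0.5 kcal/mol, inside the margin. B3LYP-D3(BJ)/def2-SVP puts this step's reaction energy too high: on the same geometries ωB97M-V/def2-TZVP gives -75.0 kcal/mol.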